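Start with what sits on the reacting atoms in this step, `C[CH:1]([C:6](=O)O)/[CH:5]=[CH:3]\[CH3:9]>>C/[CH:1]=[CH:5]/[CH:3]=[CH2:9].O=[CH:6]O`: you have a carboxylic acid group and a methyl group on C1, and C1 also carries the alkene carbon C5. By its class are meant the steps of two public data sets, computed anew, that share its pattern of bonds formed, broken and changed in order between the same elements.

What is the reactant, then? It is an open-chain unsaturated carboxylic acid with one carbon-carbon double bond, C3-C5. C6 is the carboxyl carbon, with its two oxygens, and it is joined to C1, which also bears one hydrogen. C5 and C3 carry one hydrogen each. What sits at the far end of the double bond? C3 bears C9, a methyl carbon, and H9 is one of the three hydrogens on C9. You can read all of this off the drawing, and you will find no ring and no formal charge in any of the three structures.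

Which bonds must change? Two bonds break, C9-H9 and C6-C1, and one forms, C6-H9. Now look along the carbon chain. C3-C9 rises to a double bond, C5-C1 rises to a double bond, and C3-C5 drops to a single bond. Where does that put the reacting atoms at the saddle point? They form a ring of six atoms: C1, C5, C3, C9, H9 and C6.

What comes out? You get two molecules. One is formic acid, `O=[CH:6]O`, in which C6 bears the former H9 in place of C1. The other is the diene `[CH2:9]=[CH:3]/[CH:5]=[CH:1]/C`, in which C9 is a methylene end and C1 keeps its methyl group.

Geometries from B3LYP-D3(BJ)/def2-SVP; on them electronic energies in the gas phase, barriers from the minimum at the reactant end of the path. -1.4 kcal/mol: by so much this step's barrier moves from B3LYP/def2-SVP, 62.4 kcal/mol, to B3LYP-D3(BJ)/def2-SVP, 61.0 kcal/mol. The 30 steps of its class computed alike show -1.1 kcal/mol in the median for that change, eight of ten between -1.5 kcal/mol and -0.6 kcal/mol: this step lies inside that span. Add the class's median to a barrier at B3LYP/def2-SVP: in eight of ten or more of these steps the sum lay within 0.5 kcal/mol of the barrier at B3LYP-D3(BJ)/def2-SVP; on a next step of the class allow for as much. This step's own sum, 61.3 kcal/mol, misses its barrier at B3LYP-D3(BJ)/def2-SVP by 0.3 kcal/mol: within the allowance; with nothing added the two barriers lie 1.4 kcal/mol apart; this step is itself among the 30 steps counted.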